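`c1ccc([N-:7][N+:1]#[CH:4])cc1.Br[C:9]#[CH:6]`

The phenyl group sits on N7 and the bromine on C9 in `c1ccc([N-:7][N+:1]#[CH:4])cc1.Br[C:9]#[CH:6]>>Br[c:9]1[cH:4][n:1][n:7](-c2ccccc2)[cH:6]1`. N7 carries the negative formal charge and N1 the positive one, and C4, triple-bonded to N1, bears a single hydrogen. In the other reactant, C9 and C6 are joined by a triple bond, with hydrogen on C6. Two bonds form: C4-C9 forms, which joins the carbon end of the first reactant to the bromine-bearing carbon, and N7-C6 forms, which joins the phenyl-bearing nitrogen to the hydrogen-bearing carbon. The product drawn on the right has a ring of five atoms, with the phenyl group on one nitrogen and the bromine on a ring carbon. The step drawn here, read from left to right, is a 1,3-dipolar cycloaddition of a nitrile imine to an alkyne. At the transition state the reacting atoms form a ring of five atoms. How high is the barrier at this saddle point? Is there one number for it, or does the number move when the energy of the same geometries is evaluated at other levels? And where does the step lead? In what follows, unless something else is named, an energy here is an electronic energy at ωB97M-V/def2-TZVP on geometries from B3LYP-D3(BJ)/def2-SVP in the gas phase and a barrier is counted from the separated molecules. The calculation finds an 8.8 kcal/mol barrier above the separated molecules, in electronic energy at ωB97M-V/def2-TZVP//B3LYP-D3(BJ)/def2-SVP in the gas phase for this saddle point. The same structures can now be evaluated at each of the other levels, and with the saddle point and the minima on both sides kept as optimised at B3LYP-D3(BJ)/def2-SVP, the barrier in electronic energy above the separated molecules in the gas phase comes to 5.7 kcal/mol at B3LYP-D3(BJ)/def2-SVP, 9.3 kcal/mol at B3LYP/6-31G(d), 10.4 kcal/mol at M06-2X/def2-TZVP, 5.4 kcal/mol at PBE0-D3(BJ)/def2-SVP and 8.8 kcal/mol at ωB97M-V/def2-TZVP. How far does each level stand from the one that supplied the geometries? The comparisons can be taken in turn. With B3LYP-D3(BJ)/def2-SVP as the reference, B3LYP/6-31G(d)//B3LYP-D3(BJ)/def2-SVP gives a barrier, counted from the separated molecules, that is 3.6 kcal/mol higher, in electronic energy in the gas phase. Beside that stands a second comparison: with B3LYP-D3(BJ)/def2-SVP as the reference, M06-2X/def2-TZVP//B3LYP-D3(BJ)/def2-SVP gives a barrier, counted from the separated molecules, that is 4.7 kcal/mol higher, in electronic energy in the gas phase. Finally, with B3LYP-D3(BJ)/def2-SVP as the reference, PBE0-D3(BJ)/def2-SVP//B3LYP-D3(BJ)/def2-SVP moves the barrier, counted from the separated molecules, by no more than 0.3 kcal/mol, in electronic energy in the gas phase: the two values count as about the same. There remains the end of the path. The step shows a reaction energy of -107.9 kcal/mol between the minima at the two ends of the path, in electronic energy at B3LYP-D3(BJ)/def2-SVP in the gas phase. The path has a reaction energy of -111.4 kcal/mol between the minima at the two ends of the path, in electronic energy at ωB97M-V/def2-TZVP//B3LYP-D3(BJ)/def2-SVP in the gas phase.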